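The bonds to watch in `COC(OC)[C@@H:2]1[CH:8]=[C:3](OC)[C:4]1=O>>COC(OC)/[CH:2]=[CH:8]\[C:3](OC)=[C:4]=O` are C4-C2, C4-C3, C8-C2 and C3-C8. The left side is a four-membered ring closed by C2, C8, C3 and C4. C4-C2 breaks, and the ring is gone. C4-C3 rises to a double bond, C8-C2 rises to a double bond, and C3-C8 drops to a single bond. The chain on the right runs from C2 through C8 and C3 to C4. C2 carries the dimethoxymethyl group on both sides, C3 carries its methoxy group on both sides, and C4 keeps its oxygen, now at the end of the ketene. As drawn, from left to right, this step is an electrocyclic ring opening of a cyclobutenone to a vinylketene.

What I want from the calculation is plain. How high is the barrier to this step? How far does that number differ from level to level, and what does the dispersion term do to it? Where does the right side stand against the left? The saddle point and the minima on both sides were optimised at B3LYP-D3(BJ)/def2-SVP in the gas phase, and each of the other levels is a single point on those geometries. What follows is electronic energy at B3LYP-D3(BJ)/def2-SVP in the gas phase wherever nothing else is named, with each barrier counted from the reactant at its lowest located minimum.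

I like to see the differences before the absolute values, the same way I look at a new batch against the old one. The dispersion term comes up for a start, and at B3LYP-D3(BJ)/def2-SVP, in electronic energy, the D3(BJ) dispersion term moves the barrier, counted from the reactant at its lowest located minimum, by 0.9 kcal/mol, which counts as about the same. A second level of the same family comes next, and in electronic energy in the gas phase, the change from B3LYP-D3(BJ)/def2-SVP to B3LYP/6-31G(d)//B3LYP-D3(BJ)/def2-SVP moves the barrier, counted from the reactant at its lowest located minimum, by 0.5 kcal/mol, which counts as about the same. Two levels with different names remain. For the first of the two, in electronic energy in the gas phase, the change from B3LYP-D3(BJ)/def2-SVP to ωB97M-V/def2-TZVP//B3LYP-D3(BJ)/def2-SVP raises the barrier, counted from the reactant at its lowest located minimum, by 3.8 kcal/mol. For the second, in electronic energy in the gas phase, the change from B3LYP-D3(BJ)/def2-SVP to ωB97X-D/6-311+G(d,p)//B3LYP-D3(BJ)/def2-SVP raises the barrier, counted from the reactant at its lowest located minimum, by 5.4 kcal/mol.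

Now the barriers themselves, in that order. In the calculation, getting over the saddle point costs a 32.4 kcal/mol barrier in electronic energy above the reactant at its lowest located minimum at B3LYP-D3(BJ)/def2-SVP in the gas phase. The same saddle point carries a 33.3 kcal/mol barrier in electronic energy above the reactant at its lowest located minimum at B3LYP/def2-SVP//B3LYP-D3(BJ)/def2-SVP in the gas phase. Next stands a 32.9 kcal/mol barrier in electronic energy above the reactant at its lowest located minimum at B3LYP/6-31G(d)//B3LYP-D3(BJ)/def2-SVP in the gas phase. Of the two remaining levels, the first comes to a 36.2 kcal/mol barrier in electronic energy above the reactant at its lowest located minimum at ωB97M-V/def2-TZVP//B3LYP-D3(BJ)/def2-SVP in the gas phase. The second comes to a 37.8 kcal/mol barrier in electronic energy above the reactant at its lowest located minimum at ωB97X-D/6-311+G(d,p)//B3LYP-D3(BJ)/def2-SVP in the gas phase.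

That leaves the vinylketene against the cyclobutenone, taken through the levels in the same order. The calculation assigns the step a reaction energy of 7.5 kcal/mol in electronic energy between the separate, relaxed molecules of the two sides at B3LYP-D3(BJ)/def2-SVP in the gas phase. Beside it stands a reaction energy of 8.5 kcal/mol in electronic energy between the separate, relaxed molecules of the two sides at B3LYP/def2-SVP//B3LYP-D3(BJ)/def2-SVP in the gas phase. The third entry is a reaction energy of 9.2 kcal/mol in electronic energy between the separate, relaxed molecules of the two sides at B3LYP/6-31G(d)//B3LYP-D3(BJ)/def2-SVP in the gas phase. The two remaining levels give a reaction energy of 11.6 kcal/mol in electronic energy between the separate, relaxed molecules of the two sides at ωB97M-V/def2-TZVP//B3LYP-D3(BJ)/def2-SVP in the gas phase and a reaction energy of 12.4 kcal/mol in electronic energy between the separate, relaxed molecules of the two sides at ωB97X-D/6-311+G(d,p)//B3LYP-D3(BJ)/def2-SVP in the gas phase.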